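A cyanomethyl group and one hydrogen sit on the carbon end of the sulfine, and a methyl ester group and a trifluoromethyl group sit on the two ends of the alkyne, in the reaction as drawn: `N#CC/[CH:9]=[S+:1]/[O-:6].COC(=O)[C:3]#[C:7]C(F)(F)F>>COC(=O)[C:3]1=[C:7](C(F)(F)F)[O:6][S:1][C@@H:9]1CC#N`. As drawn, from left to right, this step is a 1,3-dipolar cycloaddition of a sulfine (a thiocarbonyl oxide) to an alkyne. In the sulfine, C9 carries the hydrogen and the cyanomethyl group, whose methylene separates C9 from the cyano group. C9 is joined by a double bond to S1, and S1 carries O6; the drawing puts a formal positive charge on S1 and a formal negative charge on O6. The alkyne has two different ends: C3 carries the carbonyl carbon of the methyl ester group, and C7 carries the trifluoromethyl group. Neither alkyne carbon bears a hydrogen. Two bonds form, and the drawing fixes their partners: C9-C3 joins the carbon end of the sulfine to the alkyne carbon with the ester group, and O6-C7 joins the oxygen end to the alkyne carbon with the trifluoromethyl group. C9-S1 drops to a single bond. C3-C7, a triple bond in the alkyne, is a double bond in the product. S1-O6 is drawn as a single bond on both sides of the arrow. New in the product is a ring of C3, C7, O6, S1 and C9, drawn with no formal charges. C9 now bears the ring bonds, the hydrogen and the cyanomethyl group, and is a stereocentre drawn with one configuration; the ester and trifluoromethyl groups stand on the two ends of the ring's double bond. The geometries come from B3LYP-D3(BJ)/def2-SVP; the barriers, electronic energies in the gas phase, count from the separated molecules. 2.2 kcal/mol at B3LYP-D3(BJ)/def2-SVP, 11.4 kcal/mol at B3LYP-D3(BJ)/def2-TZVP: this step's barrier moves by +9.2 kcal/mol between the two. Over 511 steps of the class, computed alike, that change has a median of +8.2 kcal/mol; its middle eight tenths run from +6.9 kcal/mol to +9.8 kcal/mol: this step lies inside that span. For a next step of this class computed alike: add the class's median to the barrier at B3LYP-D3(BJ)/def2-SVP and allow for 1.6 kcal/mol: so near the sum came to the barrier at B3LYP-D3(BJ)/def2-TZVP in eight of ten or more of these steps. For this step too the sum came within the allowance: 10.4 kcal/mol, 1.0 kcal/mol from its barrier at B3LYP-D3(BJ)/def2-TZVP.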